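How close can anyone get to the transition state of this elimination with nothing but the drawn structures to go on?

Let us take that slowly, and start with what the forecaster could see, and what not. It had the structures, the list of bonds that change, the level and the medium. It had no number of the calculation, neither an energy nor a distance.

Here is what those structures offer. The reaction is `CC[CH2:1][C@@H:7](C=O)[O:4][C:6](SC)=[S:2]>>CC/[CH:1]=[CH:7]\C=O.CS[C:6](=[O:4])[SH:2]`. C1 carries H1 and an ethyl group. Its neighbour C7 carries the aldehyde group and O4. O4 is joined to C6, and C6 carries a methylthio group and the thiocarbonyl sulfur S2. In the reaction, the new H1-S2 bond forms, while H1-C1 and C7-O4 break. C1-C7 rises to a double bond, O4-C6 rises to a double bond, and C6-S2 drops to a single bond. At the transition state the reacting atoms form a ring of six atoms.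

Now the reasoning from those drawings. The forecaster pictured S2 reaching back over the ring to pick up H1 from C1 while the C7-O4 bond broke. It thought that nothing would leave as an ion. It concluded that the barrier would depend on how well the ring could organize six atoms and on how much charge would build up. The forecaster expected the incipient conjugation of the new double bond with the aldehyde to stabilize the transition state once C7-O4 had stretched. It also argued that the aldehyde would disfavor positive character at C7. The forecaster inferred that the hydrogen transfer would therefore keep pace with the carbon-oxygen cleavage. H1 was thought to be an ordinary, unactivated hydrogen, and the forecaster expected its transfer to the soft, weakly basic sulfur to cost something. One would then expect a barrier in the usual range of cyclic thermal eliminations and a clearly stretched C7-O4 bond. H1 should stand roughly midway between C1 and S2, so that the transition state would sit near the middle of the path.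

Now we can open the calculation, beginning with the height of the climb. Energies are given in electronic energy at PBE0-D3(BJ)/def2-TZVP//B3LYP-D3(BJ)/def2-SVP in the gas phase, unless something else is named, and a barrier is counted from the minimum at the reactant end of the path. With the saddle point and the minima on both sides kept as optimised at B3LYP-D3(BJ)/def2-SVP, the barrier in electronic energy above the minimum at the reactant end of the path in the gas phase comes to 36.9 kcal/mol at B3LYP-D3(BJ)/def2-SVP, 44.0 kcal/mol at M06-2X/def2-TZVP, 39.9 kcal/mol at PBE0-D3(BJ)/def2-SVP, 39.2 kcal/mol at ωB97X-D/6-311+G(d,p) and 37.5 kcal/mol at PBE0-D3(BJ)/def2-TZVP. The blind forecast of 35.0 kcal/mol for the barrier in electronic energy above the minimum at the reactant end of the path at PBE0-D3(BJ)/def2-TZVP//B3LYP-D3(BJ)/def2-SVP in the gas phase came out 2.5 kcal/mol too low. The step as a whole carries a 2.7 kcal/mol reaction energy in electronic energy between the minima at the two ends of the path at PBE0-D3(BJ)/def2-TZVP//B3LYP-D3(BJ)/def2-SVP in the gas phase.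

Let us go to the saddle point itself and look at the travelling hydrogen from its new partner's side. The optimised structure has H1-S2 at 1.87 Å at the transition state. The forecast of 1.70 Å for H1-S2 came out 0.17 Å too short. That contact ends with H1-S2 at 1.35 Å at the product end of the path. From the carbon side, the path goes from H1-C1 at 1.10 Å at the reactant end of the path to H1-C1 at 1.21 Å at the transition state. H1 thus stands nearer to C1 than the forecaster's guess of roughly midway had placed it.

The remaining distance belongs to the bond between the carbon skeleton and the oxygen. It goes from C7-O4 at 1.45 Å at the reactant end of the path to C7-O4 at 2.05 Å at the transition state. The forecast of 2.05 Å for C7-O4 came out exactly right, which counts as a hit.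

Distances alone leave open how far each bond has travelled, so we need one further measure. By bond order is meant the Wiberg bond order in the IAO basis, by charge the IAO charge, at B3LYP-D3(BJ)/def2-SVP. The three bonds that form or break stand at H1-S2 with a bond order of 0.27 at the transition state, H1-C1 with a bond order of 0.63 and C7-O4 with a bond order of 0.32. The three bonds that change order show C1-C7 with a bond order of 1.27, O4-C6 with a bond order of 1.48 and C6-S2 with a bond order of 1.31. For the oxygen that leaves C7, compare O4 with a charge of -0.31 e at the reactant end of the path with O4 with a charge of -0.42 e at the transition state.

Those bond orders can be put on one common scale. H1-S2 has made 27% of its change in bond order, and H1-C1 has made 33% of its change in bond order. C7-O4 has made 64% of its change in bond order. The hydrogen transfer thus lags behind the carbon-oxygen cleavage, against the forecaster's guess that it would keep pace. Along the path C7-O4 changes before H1-S2, and along the path C7-O4 changes before H1-C1. The path has a single stage. The three forming and breaking bonds have made 41% of their change in bond order on average at the transition state. The blind forecast that the transition state would be central holds: this is a central transition state.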